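The reactant end of the path holds a chain of three nitrogen atoms and an alkyne, and the step as drawn is `C/[N:3]=[N+:4](\C)[N-:6]C(=O)CC#N.FC(F)(F)[C:8]#[CH:7]>>C[N:3]1[N:4](C)[N:6](C(=O)CC#N)[CH:7]=[C:8]1C(F)(F)F`. As drawn, from left to right, this step is a 1,3-dipolar cycloaddition of an azimine to an alkyne. In the chain, N3 carries a methyl group and is doubly bonded to N4. N4 carries the second methyl group and the formal positive charge, and it is singly bonded to N6. N6 carries the formal negative charge and an acyl group, whose carbonyl carbon is joined to a methylene carbon that bears the cyano group. In the alkyne, C8 carries the trifluoromethyl group, C7 carries the hydrogen atom, and the two are joined by a triple bond.

The drawn product has a ring of five atoms: N3, N4, N6, C7 and C8. Two bonds form. N3-C8 is the new bond between one end of the chain and the carbon with the trifluoromethyl group, and N6-C7 is the new bond between the other end of the chain and the carbon with the hydrogen atom. N3-N4 drops to a single bond, C8-C7 is a double bond in the ring, and the drawn product carries no formal charges.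

Several things are open. How many stages does the path have? Where on it does the transition state lie, and how high is it? Do N3-C8 and N6-C7 change together or one after the other?

Following the path takes two conventions. For the energies, barriers are counted from the complex of the two partners; unless something else is named they are given in electronic energy, in the gas phase, at B3LYP-D3(BJ)/def2-SVP. For the new bonds, bond orders are Wiberg bond orders in the IAO basis.

The first question concerns the profile as a whole, and here the path has a single stage. The place to look at next is the transition state, where the reacting atoms form a ring of five atoms. The transition state comes at 43% of the stretch of the path in which the bonds change, and judged by how far the bond changes have come, the transition state is early. Inside that ring, the lengths to read are those of the two new bonds, N3-C8 and N6-C7: 43% into the stretch of the path in which the bonds change, the electronic energy at B3LYP-D3(BJ)/def2-SVP in the gas phase stands at 12.5 kcal/mol above the complex of the two partners; N3-C8 is 2.16 Å long (bond order 0.33), N6-C7 is 2.10 Å long (0.34). Reaching this saddle point costs a 12.5 kcal/mol barrier in electronic energy above the complex of the two partners at B3LYP-D3(BJ)/def2-SVP in the gas phase. Beside it stands a 15.1 kcal/mol barrier in electronic energy above the complex of the two partners at ωB97M-V/def2-TZVP//B3LYP-D3(BJ)/def2-SVP in the gas phase.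

Which of the two new bonds has come further here? At the transition state, N6-C7 and N3-C8 are about equally far along. And where along the stretch does each bond stand at the middle of its change? N6-C7 is half changed at 55% of the stretch of the path in which the bonds change, and N3-C8 is half changed at 59% of that stretch.

Past the saddle point, the thing to look at is again the pair of new bonds in the ring, now on the product side of the transition state: 76% into the stretch of the path in which the bonds change, the electronic energy at B3LYP-D3(BJ)/def2-SVP in the gas phase stands at 7.1 kcal/mol below the complex of the two partners; N3-C8 is 1.78 Å long (bond order 0.79), N6-C7 is 1.67 Å long (0.82). At 76% of that stretch the path is not yet at its end: the energy there lies 44.5 kcal/mol above the minimum at the product end of the path. The calculation gives a reaction energy of -51.6 kcal/mol in electronic energy between the minima at the two ends of the path at B3LYP-D3(BJ)/def2-SVP in the gas phase.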